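We start with what the forecaster could see: two structures, the bonds that change, and the question put to it. It could see no number of the calculation. Let us put the step on the board as drawn: `c1cc(C2OCCO2)c[n:5]c1.[CH2:6]1[O:4][O:1]1>>c1cc(C2OCCO2)c[n+:5]([O-:4])c1.[CH2:6]=[O:1]`.

The step drawn here, read from left to right, is an oxidation of a pyridine at nitrogen to its N-oxide by a dioxirane.

Partner A is `c1c[n:5]cc(C2OCCO2)c1`, which bears N5, and partner B is `[CH2:6]1[O:4][O:1]1`, which bears O1, O4 and C6.

Let us read the drawing slowly. Partner A is a six-membered ring holding the nitrogen N5, and an acetal group, itself a five-membered ring with two oxygens, stands on a ring carbon two ring bonds away from N5. Partner B is a three-membered ring of C6, O4 and O1. As drawn, N5-O4 forms, while O4-O1 and O4-C6 break, and O1-C6 rises to a double bond. On the right, N5 carries a positive formal charge and O4 a negative one.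

Now we follow the forecaster from those structures. The forecaster reasoned that the lone pair on N5 would attack O4 along the line of O4-O1. It thought the acetal group would slightly reduce the availability of that lone pair by induction. The forecaster judged that this effect should be modest. It argued that the methylene carbon of partner B would offer no shielding. The forecaster expected a low barrier from a three-membered peroxide, a good nucleophile and a strongly exothermic step. The forecaster reasoned that the peroxide bond should stretch from its ring value by the saddle point, and it pictured the new N5-O4 bond as still long. The forecaster concluded that the transition state would be central, since the peroxide bond should already be substantially broken.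

We turn to the calculation, and before any energy we fix the setting: the setting, unless another is named: electronic energy, ωB97M-V/def2-TZVP//B3LYP-D3(BJ)/def2-SVP, the gas phase, with a barrier measured from the separated molecules.

How high is the climb? The barrier in electronic energy above the separated molecules in the gas phase, always with the saddle point and the minima on both sides as optimised at B3LYP-D3(BJ)/def2-SVP, comes to 9.6 kcal/mol at B3LYP-D3(BJ)/def2-SVP, 9.7 kcal/mol at B3LYP-D3(BJ)/def2-TZVP, 13.3 kcal/mol at PBE0-D3(BJ)/def2-SVP, 13.9 kcal/mol at PBE0-D3(BJ)/def2-TZVP and 20.1 kcal/mol at ωB97M-V/def2-TZVP. The blind forecast of 12.0 kcal/mol for the barrier in electronic energy above the separated molecules at ωB97M-V/def2-TZVP//B3LYP-D3(BJ)/def2-SVP in the gas phase was 8.1 kcal/mol too low.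

Over the whole step, the calculation arrives at a reaction energy that comes to -27.7 kcal/mol between the separate, relaxed molecules of the two sides, in electronic energy at ωB97M-V/def2-TZVP//B3LYP-D3(BJ)/def2-SVP in the gas phase.

How is the climb shared between the two partners? The electronic distortion energy of partner A at B3LYP-D3(BJ)/def2-SVP in the gas phase, 1.7 kcal/mol, is smaller than that of partner B, 33.2 kcal/mol. Against that stands an electronic interaction energy of -25.4 kcal/mol between the two distorted partners at the transition state at B3LYP-D3(BJ)/def2-SVP in the gas phase. As for the frontier orbitals of the pair, the gap from the HOMO of partner A to the LUMO of partner B at B3LYP-D3(BJ)/def2-SVP, 6.0 eV, is smaller than the gap from the HOMO of partner B to the LUMO of partner A at B3LYP-D3(BJ)/def2-SVP, 6.8 eV.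

Now we go to the geometry, and we take the peroxide bond of partner B. The calculation has O4-O1 measuring 1.49 Å at the reactant end of the path and O4-O1 measuring 1.95 Å at the transition state. The forecast of 1.85 Å for O4-O1 was 0.10 Å too short, which counts as a hit.

Next we look across the gap between the partners. For the new bond, we write down N5-O4 measuring 1.27 Å at the product end of the path and N5-O4 measuring 1.77 Å at the transition state. The forecast of 1.98 Å for N5-O4 was 0.21 Å too long.

On the remaining ring bond, the optimised structures have O4-C6 measuring 1.38 Å at the reactant end of the path and O4-C6 measuring 1.45 Å at the transition state.

Lengths alone leave open how far each bond has come, so we need a second measure. Here the bond orders are of Wiberg's kind, in the IAO basis and the charges are IAO charges, at B3LYP-D3(BJ)/def2-SVP. At the saddle point we write down N5-O4 with a bond order of 0.51 at the transition state, O4-O1 with a bond order of 0.44 and O4-C6 with a bond order of 0.83. The bond that ends up double in the drawing stands beside them, with O1-C6 with a bond order of 1.19.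

What happens on the atoms? On the nitrogen we set a charge of -0.29 e on N5 at the reactant end of the path beside a charge of 0.00 e on N5 at the transition state. On the oxygen that stays with the carbon we set a charge of -0.23 e on O1 at the reactant end of the path beside a charge of -0.49 e on O1 at the transition state.

Where, then, does the saddle point stand on the way from one side to the other? O4-O1 stands at 56% of its change in bond order, while N5-O4 stands at 41% of its change in bond order. For the remaining bond, O4-C6 stands at 14% of its change in bond order. Along the path O4-O1 changes before O4-C6. The three forming and breaking bonds have made 37% of their change in bond order on average at the transition state. The blind forecast that the transition state would be central does not hold: the transition state is early.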